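`COC(=O)[C:6](/[CH:5]=[N:4]/c1c(F)c(F)c(F)c(F)c1F)=[N+:3]=[N-:8]`

What happens to the atoms in this step, and how high is its barrier?

Start with what stands on the atoms that are about to react. C6 carries the methyl ester group, joined through the carbonyl carbon of the ester, and it also carries the diazo unit, with N3 bonded to C6 and N8 at the open end of that unit. Next to C6 stands C5, which bears one hydrogen and is doubly bonded to the imine nitrogen N4. N4 in turn bears the pentafluorophenyl group, a benzene ring with a fluorine atom on each of its five free carbons.

Here is the reaction as drawn: `COC(=O)[C:6](/[CH:5]=[N:4]/c1c(F)c(F)c(F)c(F)c1F)=[N+:3]=[N-:8]>>COC(=O)[c:6]1[cH:5][n:4](-c2c(F)c(F)c(F)c(F)c2F)[n:8][n:3]1`.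

As drawn, from left to right, this step is a ring closure of an alpha-diazoimine to a 1,2,3-triazole.

Now read the reactant as an open chain that runs N8, N3, C6, C5, N4. N3 has a formal positive charge and N8 a formal negative charge, and the two ends of the chain are N8 and N4. The one new bond joins those two ends: N4-N8 forms. Nothing breaks in the drawn structures, and N3 stays bonded to both C6 and N8. C5-C6, a single bond in the reactant as drawn, gains double-bond character. N4-C5 and N3-C6, drawn as double bonds in the reactant, drop to single bonds.

The product, `COC(=O)[c:6]1[cH:5][n:4](-c2c(F)c(F)c(F)c(F)c2F)[n:8][n:3]1`, has a new five-membered ring of two carbons and three nitrogens, and it has no formal charges. N4 now has three bonds, to C5, to N8 and to the pentafluorophenyl group.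

Gas phase, electronic energies, barriers from the reactant at its lowest located minimum; the geometries come from B3LYP-D3(BJ)/def2-SVP.

This step's barrier is 12.9 kcal/mol at M06-2X/def2-TZVP and 10.3 kcal/mol at ωB97M-V/def2-TZVP: it moves by -2.6 kcal/mol.

Among the 65 steps of its class computed alike the median move is -2.4 kcal/mol; between -3.0 kcal/mol and -1.9 kcal/mol lie eight of ten: this step lies inside that span.

For a next step of this class computed alike: add the class's median to the barrier at M06-2X/def2-TZVP and allow for 0.6 kcal/mol: in eight of ten or more of these steps the sum lay that near the barrier at ωB97M-V/def2-TZVP.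

This step's own sum, 10.5 kcal/mol, misses its barrier at ωB97M-V/def2-TZVP by 0.2 kcal/mol: within the allowance; with nothing added the two barriers lie 2.6 kcal/mol apart; this step is one of the 65 steps counted.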